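In `Br[C:9]([CH:5]=[CH2:8])=[CH2:3].C1CC1[CH:4]=[O:7]>>Br[C:9]1=[CH:5][CH2:8][O:7][C@@H:4](C2CC2)[CH2:3]1` two bonds form, C3-C4 and C8-O7, and none breaks. Partner A is `[CH2:8]=[CH:5][C:9](=[CH2:3])Br`, which bears C3, C5, C8 and C9, and partner B is `[O:7]=[CH:4]C1CC1`, which bears C4 and O7. As drawn, one molecule is a bromine-bearing butadiene and the other an aldehyde with a cyclopropyl ring on its carbonyl carbon; the product is a six-membered ring that holds one oxygen atom.

Both new bonds join atoms of two separate molecules, and at the reactant end of the path the two partners lie side by side in one complex.

The Wiberg bond orders (IAO basis, at B3LYP-D3(BJ)/def2-SVP) of the bonds that change, each at the reactant end of the path, at the transition state and at the product end: C3-C4 0.00, 0.46, 0.97; C8-O7 0.01, 0.38, 0.98; C9-C5 1.08, 1.40, 1.87; C3-C9 1.88, 1.39, 1.03; C5-C8 1.90, 1.46, 1.01; C4-O7 1.87, 1.42, 0.94.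

The synchronicity at the transition state is 0.89: it is counted only over the bonds that form or break (C3-C4 and C8-O7), not over those that only change their order, and 1 would mean that all of them have gone through the same share of their change in bond order.

The transition state has a single imaginary frequency of 577i cm-1; of the stretching of the two forming bonds in that mode C3-C4 makes up the largest share, 62%.

The IAO charges on the labelled atoms, at B3LYP-D3(BJ)/def2-SVP, in e, again at the reactant end of the path, the transition state and the product end: C3 -0.29, -0.30, -0.26; C9 -0.03, 0.00, -0.05; C5 -0.14, -0.19, -0.18; C8 -0.27, -0.12, -0.04; C4 0.27, 0.18, 0.10; O7 -0.40, -0.44, -0.40.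

C8 is the methylene end of the unsubstituted vinyl group, the carbon that becomes bonded to the carbonyl oxygen O7. In the calculation, the largest shift toward positive charge among the labelled atoms on the way to the transition state is C8's: 0.15 e.

The butadiene molecule holds a bromine atom and five hydrogen atoms beside its four labelled carbons. Across the two molecules, partner A as a whole bears a net charge of +0.15 e at the transition state: it has given up that much negative charge to the other partner.

The Wiberg orders of an atom's own changing bonds, summed at the reactant end of the path, then at the transition state, then at the product end: C8 (C8-O7 and C5-C8): 1.91, 1.84, 1.99, with a value at the transition state that is neither its lowest nor its highest by as much as 0.10.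

The reacting atoms form a ring of six at the endo transition state, and for reaching it the computation gives a 27.2 kcal/mol barrier in electronic energy above the separated molecules at ωB97M-V/def2-TZVP//B3LYP-D3(BJ)/def2-SVP in the gas phase.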